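`CO[C:3]1=[CH:6]C[CH:4]=[CH:7]1.N#C[C:9](C#N)=[CH2:2]`

Two new carbon-carbon bonds have to be made, from C6 and C4 of the diene to C2 and C9 of the alkene, and C2-C9, C6-C3 and C7-C4 each drops to a single bond, and C3-C7 rises to a double bond. Nothing has to break outright.

The diene `CO[C:3]1=[CH:6]C[CH:4]=[CH:7]1` is a five-membered ring. C3 carries the methoxy group and is bonded to C6 and C7, C4 is bonded to C7, and a ring methylene joins C6 to C4. The alkene `N#C[C:9](C#N)=[CH2:2]` offers C2, a plain methylene end, and C9, which carries both cyano groups.

The fork lies in which end finds which. On the para path, `CO[C:3]1=[CH:6]C[CH:4]=[CH:7]1.N#C[C:9](C#N)=[CH2:2]>>CO[C:3]1=[CH:7][C@@H:4]2C[C@H:6]1[CH2:2][C:9]2(C#N)C#N`, C6-C2 forms and C4-C9 forms, and the product is `COC1=C[C@@H]2C[C@H]1CC2(C#N)C#N`. On the meta path, `CO[C:3]1=[CH:6]C[CH:4]=[CH:7]1.N#C[C:9](C#N)=[CH2:2]>>CO[C:3]1=[CH:7][C@H:4]2C[C@@H:6]1[C:9](C#N)(C#N)[CH2:2]2`, C6-C9 forms and C4-C2 forms, and the product is `CO[C:3]1=[CH:7][C@H:4]2C[C@@H:6]1[C:9](C#N)(C#N)[CH2:2]2`. In each product a new six-membered ring has closed, and the old ring methylene stands as a one-carbon bridge. The difference is the place of the dicyano carbon: C9 ends up on C4 in the para product and on C6, right beside the methoxy-bearing C3, in the meta product. On both paths the reacting atoms form a ring of six atoms at the transition state.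

Two questions are open at once. How high is the barrier on each path, counted from the same starting pair? And how far has each new bond come at each saddle point?

For tracking the new bonds along each path, by bond order is meant the Wiberg bond order in the IAO basis, at B3LYP-D3(BJ)/def2-SVP. Take the para path, where C6 meets C2 and C4 meets C9. At its saddle point, C6-C2 stands at 43% of its change in bond order at the para transition state, and C4-C9 stands at 7% of its change in bond order. Now the meta path, with the partners of the alkene swapped round. Here C6-C9 stands at 18% of its change in bond order at the meta transition state, and C4-C2 stands at 51% of its change in bond order.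

Next come the heights of the two saddle points. Unless something else is named, an energy here is an electronic energy at ωB97M-V/def2-TZVP on geometries from B3LYP-D3(BJ)/def2-SVP in the gas phase, and a barrier is counted from the separated molecules. Setting the two paths side by side, going from the meta path to the para path lowers the barrier in electronic energy above the separated molecules at ωB97M-V/def2-TZVP//B3LYP-D3(BJ)/def2-SVP in the gas phase by 5.6 kcal/mol, from 7.4 kcal/mol to 1.8 kcal/mol. The para path is favoured over the meta path, of the paths computed.

What sets the two transition states apart? Start with the amount of bonding in place at each one. The mean share of their change in bond order that the two forming bonds have made at the para transition state, 25%, is smaller than that at the meta transition state, 34%. How evenly do the two new bonds share that change? The synchronicity at the meta transition state, 0.51, is larger than that at the para transition state, 0.30. Which of the pair has come further on each path? C6-C2 is further along than C4-C9 at the para transition state, and at the meta transition state, C4-C2 is further along than C6-C9. Both of these bonds end at C2. Where do the saddle points stand along the way from the starting pair to the products? The transition state is early in both paths.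

Now the two products. The reaction energy in electronic energy between the separate, relaxed molecules of the two sides at ωB97M-V/def2-TZVP//B3LYP-D3(BJ)/def2-SVP in the gas phase on the meta path, -33.3 kcal/mol, is higher than that on the para path, -34.7 kcal/mol. A second pair of barriers comes with the geometries themselves: the barrier in electronic energy above the separated molecules at B3LYP-D3(BJ)/def2-SVP in the gas phase on the para path, -5.2 kcal/mol, is lower than that on the meta path, 0.6 kcal/mol.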